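Both paths start from the same two molecules, and we put them on the board side by side: the azide `N#Cc1ccc([N:9]=[N+:7]=[N-:2])cc1` and the alkene `C[C:8](CC#N)=[CH2:1]`. In the azide we read a chain of three nitrogens. N9 carries the ring with the cyano group, N7 in the middle has the formal positive charge, and N2 at the free end has the formal negative charge. In the alkene the double bond runs between C8, which carries a methyl group and a cyanomethyl group, and C1, a methylene end with its two hydrogens. The two paths also share their outline. N9 and N2 each take up one carbon, two new bonds form, and a five-membered ring closes from three nitrogens and two carbons. In each product C8-C1 drops to a single bond, and N9-N7 drops to a single bond as well.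

What the paths do not share is the pairing. On the alkene, C8 is the substituted carbon and C1 the terminal one. On the azide, N9 is the substituted nitrogen and N2 the terminal one. There are two ends on each molecule and two ways to join them. On the path named substituted carbon at substituted nitrogen, N9-C8 forms and N2-C1 closes the ring: `N#Cc1ccc([N:9]=[N+:7]=[N-:2])cc1.C[C:8](CC#N)=[CH2:1]>>C[C@:8]1(CC#N)[N:9](c2ccc(C#N)cc2)[N:7]=[N:2][CH2:1]1`. On the path named substituted carbon at terminal nitrogen, N9-C1 forms and N2-C8 closes the ring: `N#Cc1ccc([N:9]=[N+:7]=[N-:2])cc1.C[C:8](CC#N)=[CH2:1]>>C[C@@:8]1(CC#N)[N:2]=[N:7][N:9](c2ccc(C#N)cc2)[CH2:1]1`.

That leaves us with open questions. How long is each new bond at each transition state? What barrier does each path have? And what charges do the azide ends carry at the two transition states?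

We take the substituted carbon at substituted nitrogen path to its transition state, where the reacting atoms form a ring of five atoms. We write its two forming bonds next to one another: N9-C8 at the transition state of the substituted carbon at substituted nitrogen path, 2.22 Å, is longer than N2-C1, 2.04 Å. Now we go to the substituted carbon at terminal nitrogen path, with its own ring of five reacting atoms. Its two forming bonds go on the board in the same way: N9-C1 at the transition state of the substituted carbon at terminal nitrogen path, 2.14 Å, and N2-C8, 2.14 Å, are about the same.

A word on our yardsticks comes in here: charges are IAO charges and bond orders are Wiberg bond orders in the IAO basis, at B3LYP-D3(BJ)/def2-SVP. Where do these saddle points stand along their paths? The transition state is early in both paths.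

Now the energies come in: what follows is electronic energy at ωB97M-V/def2-TZVP on geometries from B3LYP-D3(BJ)/def2-SVP in the gas phase, with each barrier counted from the separated molecules, wherever nothing else is named. What barrier does each path have? In the calculation, the barrier in electronic energy above the separated molecules at ωB97M-V/def2-TZVP//B3LYP-D3(BJ)/def2-SVP in the gas phase on the substituted carbon at terminal nitrogen path, 19.2 kcal/mol, and that on the substituted carbon at substituted nitrogen path, 19.0 kcal/mol, are about the same. We write the gap beneath them: the barrier in electronic energy above the separated molecules at ωB97M-V/def2-TZVP//B3LYP-D3(BJ)/def2-SVP in the gas phase of the substituted carbon at substituted nitrogen path and that of the substituted carbon at terminal nitrogen path lie 0.2 kcal/mol apart, which counts as about the same. For the verdict on the board, the substituted carbon at substituted nitrogen path and the substituted carbon at terminal nitrogen path lie too close to name a winner.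

With that written down, we go back to the two transition states and look at the charges, one atom at a time. What does the azide end with the ring carry? At this atom, the charge on N9 at the transition state of the substituted carbon at terminal nitrogen path, -0.17 e, is more positive than that at the transition state of the substituted carbon at substituted nitrogen path, -0.21 e. And the free end of the chain? There, the charge on N2 at the transition state of the substituted carbon at terminal nitrogen path, -0.16 e, is more negative than that at the transition state of the substituted carbon at substituted nitrogen path, -0.12 e. Next come the alkene carbons, and we start with the substituted carbon at substituted nitrogen path, where the calculation places a charge of 0.07 e on C8 at the transition state of the substituted carbon at substituted nitrogen path and a charge of -0.29 e on C1. Turning to the other path, we find a charge of 0.03 e on C8 at the transition state of the substituted carbon at terminal nitrogen path and a charge of -0.25 e on C1.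

The two products are different compounds, and we draw both. In `C[C@@:8]1(CC#N)[CH2:1][N:2]=[N:7][N:9]1c1ccc(C#N)cc1` the nitrogen with the ring is joined to C8, and in `C[C@:8]1(CC#N)[CH2:1][N:9](c2ccc(C#N)cc2)[N:7]=[N:2]1` it is joined to C1. For these two products, the reaction energy in electronic energy between the separate, relaxed molecules of the two sides at ωB97M-V/def2-TZVP//B3LYP-D3(BJ)/def2-SVP in the gas phase on the substituted carbon at terminal nitrogen path, -32.5 kcal/mol, is lower than that on the substituted carbon at substituted nitrogen path, -28.3 kcal/mol.

Last, we set a second pair of barriers beside the first: the barrier in electronic energy above the separated molecules at B3LYP-D3(BJ)/def2-SVP in the gas phase on the substituted carbon at terminal nitrogen path, 12.8 kcal/mol, and that on the substituted carbon at substituted nitrogen path, 12.3 kcal/mol, are about the same.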